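`COc1ccc([CH:5]=[N+:9]=[N-:2])cc1.FC(F)[C:4]#[CH:8]`

Notes to self on the diazo step, structures in view. On the left partner, C5 carries one hydrogen and a benzene ring, with a methoxy group para to C5 on that ring. C5 is double-bonded to N9, which has the formal plus charge. N9 is double-bonded to N2, which has the formal minus charge and stands at the end of the chain with nothing else on it. On the right partner, C4 and C8 share the triple bond. C4 carries the difluoromethyl group, and C8 carries a hydrogen. So the two ends of the alkyne differ, and so do the two ends of the diazo chain.

As drawn: `COc1ccc([CH:5]=[N+:9]=[N-:2])cc1.FC(F)[C:4]#[CH:8]>>COc1ccc([C@H:5]2[N:9]=[N:2][CH:8]=[C:4]2C(F)F)cc1`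

As drawn, from left to right, this step is a 1,3-dipolar cycloaddition of a diazo compound to an alkyne.

Reading the product: two bonds form, C5-C4 and N2-C8. The product has a five-membered ring, going round C5, N9, N2, C8, C4. The chain C5, N9, N2 supplies three ring atoms and the alkyne supplies two. C5-N9 drops to a single bond. C4-C8 is drawn triple on the left and double on the right. N9 and N2 carry no formal charge in the product. The difluoromethyl group stays on C4 and the aryl ring stays on C5, so these two substituents end up on neighbouring ring atoms. C5 and C8 each keep their hydrogen.

Energies and bond orders come next. From here on, what follows is electronic energy at B3LYP-D3(BJ)/def2-SVP in the gas phase, with each barrier counted from the complex of the two partners, wherever nothing else is named. Also, by bond order is meant the Wiberg bond order in the IAO basis. The pairs to watch are C5 with C4 and N2 with C8. At 1% of the stretch of the path in which the bonds change, the electronic energy at B3LYP-D3(BJ)/def2-SVP in the gas phase is 7.7 kcal/mol above the complex of the two partners, with C5-C4 at 2.64 Å (bond order 0.06), N2-C8 at 2.62 Å (0.06).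

Where does the transition state lie? The transition state comes at 33% of the stretch of the path in which the bonds change. How high is it? In the calculation the transition state carries a 14.4 kcal/mol barrier above the complex of the two partners, in electronic energy at B3LYP-D3(BJ)/def2-SVP in the gas phase. Beside it stands a 16.6 kcal/mol barrier above the complex of the two partners, in electronic energy at ωB97M-V/def2-TZVP//B3LYP-D3(BJ)/def2-SVP in the gas phase. How far have the two forming bonds come there? At the transition state the two forming bonds stand, on average, at 26% of their change in bond order; under 40% counts as early and over 60% as late, so it is early; the per cent of the stretch measures something else, the place on the way. The path has a single stage.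

Now C5 with C4 and N2 with C8 once more. At 99% of the stretch of the path in which the bonds change, the electronic energy at B3LYP-D3(BJ)/def2-SVP in the gas phase is 36.8 kcal/mol below the complex of the two partners, with C5-C4 at 1.55 Å (bond order 0.95), N2-C8 at 1.54 Å (1.02). The path goes on beyond the point at 99% of that stretch: the energy there is still 10.0 kcal/mol above the minimum at the product end of the path. The step has a reaction energy of -46.8 kcal/mol between the minima at the two ends of the path, in electronic energy at B3LYP-D3(BJ)/def2-SVP in the gas phase.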